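Notes to self on the cycloaddition of `N#C[C:9]#[N+:5][O-:7]` with `[CH2:1]=[C:4](OC(C)=O)C(=O)OC`. The bonds change in a ring of five reacting atoms at the saddle point: C9, N5, O7, C4 and C1. With labels the reaction is `N#C[C:9]#[N+:5][O-:7].COC(=O)[C:4](OC(C)=O)=[CH2:1]>>COC(=O)[C@:4]1(OC(C)=O)[O:7][N:5]=[C:9](C#N)[CH2:1]1`.

Reading the drawn structures. In `N#C[C:9]#[N+:5][O-:7]` the carbon C9 carries a cyano group and is triply bonded to N5, which bears the formal positive charge; O7 bears the negative one. In `COC(=O)[C:4](OC(C)=O)=[CH2:1]` the methylene end is C1, and C4 holds both the methyl ester group and the acetoxy group. Two bonds form: C9-C1 forms and O7-C4 forms. C9-N5 drops to a double bond, and C1-C4 drops to a single bond. The product `COC(=O)[C@@:4]1(OC(C)=O)[CH2:1][C:9](C#N)=[N:5][O:7]1` has a five-membered ring, with the cyano group still on C9 and a stereocentre at C4. The calculation labels the methyl ester's carbonyl group s-cis to the reacting C1-C4 double bond at the saddle point.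

Set-up, so I remember it later: the saddle point and the minima on both sides were optimised at B3LYP-D3(BJ)/def2-SVP, and every other level is a single point on those geometries. For the energies, the level is B3LYP-D3(BJ)/def2-SVP in the gas phase and the energies are given in electronic energy, unless something else is named; a barrier is counted from the separated molecules.

Open questions. How high is the barrier for closing this ring? By how much does the number differ when the level is exchanged and the geometries are kept? And what does the reaction energy come to at each level?

The shifts come before the barriers, taking the levels by name, beginning with the one that shares its name with the geometry's own level. Set against B3LYP-D3(BJ)/def2-SVP, B3LYP/6-31G(d)//B3LYP-D3(BJ)/def2-SVP raises the barrier, counted from the separated molecules, by 5.2 kcal/mol, both in electronic energy in the gas phase. Next in line, set against B3LYP-D3(BJ)/def2-SVP, M06-2X/6-31G(d)//B3LYP-D3(BJ)/def2-SVP raises the barrier, counted from the separated molecules, by 3.0 kcal/mol, both in electronic energy in the gas phase. For the remaining level, set against B3LYP-D3(BJ)/def2-SVP, PBE0-D3(BJ)/def2-TZVP//B3LYP-D3(BJ)/def2-SVP raises the barrier, counted from the separated molecules, by 2.3 kcal/mol, both in electronic energy in the gas phase.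

Now the barriers themselves, with the geometry's own level as the start of the list: the barrier in electronic energy above the separated molecules in the gas phase, always with the saddle point and the minima on both sides as optimised at B3LYP-D3(BJ)/def2-SVP, comes to 6.8 kcal/mol at B3LYP-D3(BJ)/def2-SVP, 12.0 kcal/mol at B3LYP/6-31G(d), 9.8 kcal/mol at M06-2X/6-31G(d) and 9.1 kcal/mol at PBE0-D3(BJ)/def2-TZVP.

Reaction energies, same order of levels. The optimisation level itself yields a reaction energy of -43.6 kcal/mol in electronic energy between the separate, relaxed molecules of the two sides at B3LYP-D3(BJ)/def2-SVP in the gas phase. The single point that comes next has a reaction energy of -41.7 kcal/mol in electronic energy between the separate, relaxed molecules of the two sides at B3LYP/6-31G(d)//B3LYP-D3(BJ)/def2-SVP in the gas phase. Then comes a reaction energy of -56.7 kcal/mol in electronic energy between the separate, relaxed molecules of the two sides at M06-2X/6-31G(d)//B3LYP-D3(BJ)/def2-SVP in the gas phase. The list closes with a reaction energy of -49.0 kcal/mol in electronic energy between the separate, relaxed molecules of the two sides at PBE0-D3(BJ)/def2-TZVP//B3LYP-D3(BJ)/def2-SVP in the gas phase.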